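`[CuH:4]<-1<-2(<-[CH:1](=[CH2:3]1)CCSc1ncnc3c1cnn3Cc1ccc(Cl)cc1)<-[P](CC[P]2(C)C)(C)C`

Our organic partner is a terminal alkene, held side-on at Cu4 through C1 and C3, at the head of a chain that ends in a sulfur-linked fused ring system carrying a chlorobenzyl group. Here is the step as I sketched it for you: `[CuH:4]<-1<-2(<-[CH:1](=[CH2:3]1)CCSc1ncnc3c1cnn3Cc1ccc(Cl)cc1)<-[P](CC[P]2(C)C)(C)C>>[Cu:4]<-1([CH2:3][CH2:1]CCSc2ncnc3n(ncc32)Cc2ccc(cc2)Cl)<-[P](C)(CC[P]1(C)C)C`. An arrow in the drawing shows a ligand atom that lends electrons to the metal, and arrows from neighbouring carbons stand for one side-on hold. At the start Cu4 holds bis(dimethylphosphino)ethane, and the same copper also carries H4 as its hydride. Both phosphorus atoms stay on Cu4 from start to finish, and the chelate ring survives the step. What happens here is the shift of a hydride from copper to the inner carbon of a bound alkene. By the drawing, C1-H4 forms while Cu4-H4 and Cu4-C1 break. C3 stays on copper, now as the carbon of a copper alkyl, and C1 becomes a saturated chain carbon holding the former H4. The neural network potential OrbMol v2 produced energies and geometries; the potential was trained to reproduce ωB97M-V/def2-TZVPD, and a small network, taught at that level on copper hydride insertions that leave copper on the inner carbon and on like steps at other metals, but on none that leave copper on the end carbon, corrected both geometries and energies. Which carbon takes the hydride? The direction of addition was fixed by the drawing and not chosen by the calculation, and the direction with Cu4 on C1 is not told here. Does anything else in the molecule, the sulfur or the ring nitrogens, get a turn at the copper hydride? No other reactive group of the molecule was examined. Which spin state carries the calculation? The complex was treated as a singlet throughout. Now for the shape at each point, starting with the atoms that move. At the top of the barrier C1-H4 measures 1.66 Å. On the copper side, two contacts tell the story. Cu4-H4 passes from 1.59 Å in the starting form to 1.61 Å at the top of the barrier. Cu4-C1 is 2.14 Å in the starting form and 2.10 Å at the top of the barrier. The alkene carbons give the last reading. In the starting form C1-C3 is 1.36 Å, at the top of the barrier 1.42 Å. Bond lengths at the end are left out, as too few were checked. Then come the energies. Barriers count from the starting minimum, in gas-phase electronic energy. The step has to climb a 10.6 kcal/mol barrier. The barrier rests on one starting conformer. Counted from the start, the final form is 14.7 kcal/mol lower. The final form then faces a return barrier of 25.3 kcal/mol. Keep one caution beside these figures when you read them. Electronic energies contain no zero-point energy, and a hydrogen moves in this step.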